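`CC[S@+:2]([CH2:3][CH3:4])[CH-:1]C#N`

C1 carries the formal negative charge and a cyano group, and it is bonded to S2, the positively charged sulfur. S2 also bears an ethyl group that takes no part in the change and a second ethyl group made up of C3 and C4, with H4 on the terminal carbon C4. The step as drawn is `CC[S@+:2]([CH2:3][CH3:4])[CH-:1]C#N>>[CH2:4]=[CH2:3].CC[S:2][CH2:1]C#N`. H4-C1 forms, H4-C4 breaks and C3-S2 breaks, and C4-C3 rises to a double bond. As drawn, from left to right, this step is an alpha',beta elimination of a free sulfonium ylide over five centres, the ylide carbon taking the beta hydrogen, giving an alkene and a sulfide.

The forecaster reasoned that the cyano group would delocalize the charge on C1 and leave a weak base. The forecaster thought that the hydrogen on C4 would be an ordinary unactivated one and would have to travel a bent path in a compact arrangement. The positive sulfur should make that hydrogen somewhat acidic and C3-S2 easy to stretch. The forecaster reasoned that neutralising the separated charges of the reactant would give a large driving force. It expected the bond accounting to be roughly even and the electronic energy to be clearly downhill.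

For what follows, unless something else is named, an energy here is an electronic energy at ωB97M-V/def2-TZVP on geometries from B3LYP-D3(BJ)/def2-SVP in the gas phase and a barrier is counted from the reactant at its lowest located minimum. The saddle point of this step carries a barrier that comes to 29.6 kcal/mol above the reactant at its lowest located minimum, in electronic energy at ωB97M-V/def2-TZVP//B3LYP-D3(BJ)/def2-SVP in the gas phase. The blind forecast of 28.0 kcal/mol for the barrier in electronic energy above the reactant at its lowest located minimum at ωB97M-V/def2-TZVP//B3LYP-D3(BJ)/def2-SVP in the gas phase lies 1.6 kcal/mol under the calculated value and counts as a hit.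

The kinds of energy can now be taken in turn. Zero-point energy comes first, and the climb is a barrier that comes to 26.7 kcal/mol above the reactant at its lowest located minimum, in electronic energy with zero-point energy at ωB97M-V/def2-TZVP//B3LYP-D3(BJ)/def2-SVP in the gas phase. Enthalpy brings a barrier that comes to 26.2 kcal/mol above the reactant at its lowest located minimum, in enthalpy at ωB97M-V/def2-TZVP//B3LYP-D3(BJ)/def2-SVP in the gas phase. The harmonic free energy brings a barrier that comes to 27.6 kcal/mol above the reactant at its lowest located minimum, in free energy (harmonic, 1 atm) at ωB97M-V/def2-TZVP//B3LYP-D3(BJ)/def2-SVP in the gas phase. The treatment of low modes after Grimme gives each vibration an entropy between that of a harmonic oscillator and that of a free rotor, closer to the rotor the softer the vibration, and it keeps zero-point energy and enthalpy harmonic. That treatment yields a barrier that comes to 27.3 kcal/mol above the reactant at its lowest located minimum, in free energy (low modes after Grimme, 1 atm) at ωB97M-V/def2-TZVP//B3LYP-D3(BJ)/def2-SVP in the gas phase. A molar standard state gives a barrier that comes to 27.6 kcal/mol above the reactant at its lowest located minimum, in free energy (harmonic, 1 M) at ωB97M-V/def2-TZVP//B3LYP-D3(BJ)/def2-SVP in the gas phase. Its counterpart with the Grimme treatment is a barrier that comes to 27.3 kcal/mol above the reactant at its lowest located minimum, in free energy (low modes after Grimme, 1 M) at ωB97M-V/def2-TZVP//B3LYP-D3(BJ)/def2-SVP in the gas phase.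

Turning to the level of theory, keeping the structures of the saddle point and of the minima on both sides as B3LYP-D3(BJ)/def2-SVP gave them, the barrier in electronic energy above the reactant at its lowest located minimum in the gas phase is 19.4 kcal/mol at B3LYP-D3(BJ)/def2-SVP, 20.1 kcal/mol at B3LYP-D3(BJ)/6-31G(d), 23.5 kcal/mol at B3LYP-D3(BJ)/def2-TZVP, 25.5 kcal/mol at ωB97X-D/6-311+G(d,p) and 29.6 kcal/mol at ωB97M-V/def2-TZVP. Step by step against the level of the geometry, from B3LYP-D3(BJ)/def2-SVP to B3LYP-D3(BJ)/6-31G(d)//B3LYP-D3(BJ)/def2-SVP the barrier, counted from the reactant at its lowest located minimum, moves by 0.7 kcal/mol: the two values count as about the same; both barriers are in electronic energy in the gas phase. Next, from B3LYP-D3(BJ)/def2-SVP to B3LYP-D3(BJ)/def2-TZVP//B3LYP-D3(BJ)/def2-SVP the barrier, counted from the reactant at its lowest located minimum, rises by 4.1 kcal/mol; both barriers are in electronic energy in the gas phase. Likewise, from B3LYP-D3(BJ)/def2-SVP to ωB97X-D/6-311+G(d,p)//B3LYP-D3(BJ)/def2-SVP the barrier, counted from the reactant at its lowest located minimum, rises by 6.1 kcal/mol; both barriers are in electronic energy in the gas phase.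

Solvent comes last, and the barrier, counted from the reactant at its lowest located minimum, rises by 3.6 kcal/mol on the way from the gas phase into a conductor-like polarizable continuum model of acetonitrile, at B3LYP-D3(BJ)/def2-SVP, in electronic energy. Alongside it, the barrier, counted from the reactant at its lowest located minimum, rises by 3.9 kcal/mol on the way from the gas phase into the SMD (solvation model based on density) continuum model of acetonitrile, at B3LYP-D3(BJ)/def2-SVP, in electronic energy. For the second solvent, the barrier, counted from the reactant at its lowest located minimum, rises by 1.9 kcal/mol on the way from the gas phase into a conductor-like polarizable continuum model of toluene, at B3LYP-D3(BJ)/def2-SVP, in electronic energy. Beside that, the barrier, counted from the reactant at its lowest located minimum, rises by 1.9 kcal/mol on the way from the gas phase into the SMD (solvation model based on density) continuum model of toluene, at B3LYP-D3(BJ)/def2-SVP, in electronic energy.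

The step ends in ethylene and the sulfide. The path closes with a -13.8 kcal/mol reaction energy between the minima at the two ends of the path, in electronic energy at B3LYP-D3(BJ)/def2-SVP in the gas phase. It also carries a -11.2 kcal/mol reaction energy between the minima at the two ends of the path, in electronic energy at ωB97M-V/def2-TZVP//B3LYP-D3(BJ)/def2-SVP in the gas phase. The products stand at a -7.8 kcal/mol reaction energy between the separate, relaxed molecules of the two sides, in electronic energy at ωB97M-V/def2-TZVP//B3LYP-D3(BJ)/def2-SVP in the gas phase. The blind forecast of -14.0 kcal/mol for the reaction energy in electronic energy between the separate, relaxed molecules of the two sides at ωB97M-V/def2-TZVP//B3LYP-D3(BJ)/def2-SVP in the gas phase lies 6.2 kcal/mol under the calculated value.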